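`[H]/N=C1/N[CH:9](C)[CH:2]1/[C-:4]=[O+:7]\[H]`

Take the two bonds to be made and broken, C9-C4 and C9-C2, and look for them in the reaction as drawn: `[H]/N=C1/N[CH:9](C)[CH:2]1/[C-:4]=[O+:7]\[H]>>[H]/N=C1/N[CH:9](C)[C:4]([OH:7])=[CH:2]1`. The class of this step gathers steps that start from one molecule, drawn from a public data set and recomputed at one level, in each of which, as here, a carbon-carbon bond forms, a carbon-carbon bond breaks, a carbon-carbon single bond becomes a double bond and a carbon-oxygen double bond becomes a single bond. For the class it counts which bonds change and which of them share an atom, nothing else in the molecule; no member has more than 10 non-hydrogen atoms.

What are you looking at on the left? You have one molecule built on a four-membered ring: C2, C9, a ring nitrogen that carries a hydrogen, and a ring carbon that bears an exocyclic imine group. C9 bears a methyl group and a hydrogen. C2 bears a hydrogen and, outside the ring, C4. And what about C4? It is bonded to C2 and O7, carries no hydrogen and is drawn with a formal negative charge, while O7 holds a hydrogen and a formal positive charge. Now for the changes: C9-C4 forms, C9-C2 breaks, C4-O7 drops to a single bond, and C4-C2 rises to a double bond. At the saddle point, C9, C2 and C4 form a three-membered ring, and O7 lies outside it. What is new on the right? You find a five-membered ring that includes C4, a hydroxyl group on C4, and no formal charge on C4 or O7.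

Measured from the minimum at the reactant end of the path, the two barriers share one level, B3LYP-D3(BJ)/def2-SVP in the gas phase, which also gave geometries and harmonic frequencies; in this class one molecule passes through the saddle point. To the electronic barrier is added the change in zero-point energy, the energy that a molecule's vibrations keep even at absolute zero. A correction of -0.7 kcal/mol leads from this step's barrier of 21.9 kcal/mol in electronic energy to 21.2 kcal/mol with zero-point energy. -1.1 kcal/mol is the median correction over 46 of the class's steps, and -1.9 kcal/mol to -0.7 kcal/mol holds four in five of them; the step told here lies at the upper end of that range. With 1.1 kcal/mol taken off, the electronic barrier met the barrier with zero-point energy within 0.8 kcal/mol in at least four of five counted steps; the same serves for a further step of the class. What the median correction gives here, 20.8 kcal/mol, misses the computed 21.2 kcal/mol by 0.4 kcal/mol: inside the margin.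

How often such an estimate holds was counted on some computed cases of the class; for further cases it may hold less often.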